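The ring of atoms in which the bonds change draws on two molecules, and the reaction as drawn is `Cl[C:7]#[N+:3][O-:1].CCS(=O)(=O)[C:6]#[N:2]>>CCS(=O)(=O)[c:6]1[o:1][n:3][c:7](Cl)[n:2]1`. The step drawn here, read from left to right, is a 1,3-dipolar cycloaddition of a nitrile oxide to a nitrile.

The nitrile oxide supplies three of the reacting atoms, in the chain O1, N3, C7. As drawn, N3 bears a positive formal charge and O1 a negative one, N3 is joined to O1 by a single bond and to C7 by a triple bond, and C7 carries a chlorine atom. The nitrile, ethanesulfonyl cyanide, supplies the other two: C6 is triple-bonded to N2, and C6 is also bonded to the sulfur of an ethylsulfonyl group, whose sulfur carries two oxygen atoms and an ethyl chain.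

At the saddle point the reacting atoms O1, N3, C7, N2 and C6 form a ring of five atoms. Two bonds form. C7-N2 joins the carbon end of the nitrile oxide to the nitrogen of the nitrile, and O1-C6 joins the oxygen end of the nitrile oxide to the nitrile carbon, the atom that bears the ethylsulfonyl group. C7-N3 drops from a triple to a double bond, and N2-C6 does the same, when the product's ring is written with localised bonds. N3-O1 is drawn as a single bond on both sides.

The product is a neutral oxadiazole, a five-membered ring with one oxygen and two nitrogen atoms, in which C7 bears the chlorine atom and C6 the ethylsulfonyl group.

In this class two molecules meet at the saddle point; level, geometries and harmonic frequencies: B3LYP-D3(BJ)/def2-SVP, gas phase; both barriers count from the separated molecules. Added here is the change in zero-point energy, the energy that a molecule's vibrations keep even at absolute zero. This reaction's barrier: 2.4 kcal/mol in electronic energy, 3.4 kcal/mol with zero-point energy; the correction is +1.0 kcal/mol. In the 56 reactions counted for this class the median correction is +0.7 kcal/mol, four in five from +0.4 kcal/mol to +1.2 kcal/mol. Among these reactions a correction of +0.7 kcal/mol brought the electronic barrier to the one with zero-point energy, within a margin of 0.5 kcal/mol, in at least four cases in five. Here: 3.1 kcal/mol by the sum, 3.4 kcal/mol by the calculation: 0.3 kcal/mol apart, inside the margin.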